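How high is the climb for opening this four-membered ring, and what does the molecule look like at the top of it?

Start with what the forecaster had in hand: the structures, the bonds that change, the level and the medium, and no number from the calculation. Here is the step: `O=[C:7]1[CH:3]=[CH:1][C@:8]1(F)C1OCCO1>>O=[C:7]=[CH:3]/[CH:1]=[C:8](\F)C1OCCO1`. The step drawn here, read from left to right, is an electrocyclic ring opening of a cyclobutenone to a vinylketene.

Read the left side atom by atom. The ring has four atoms: C7, which carries the carbonyl oxygen, then C3 and C1, joined by the drawn double bond, then C8, which closes back onto C7. C8 also carries a fluorine and an acetal group, a five-membered ring with two oxygens. On the right side, C7-C8 breaks, C7-C3 rises to a double bond, C1-C8 rises to a double bond and C3-C1 drops to a single bond. C7 is now the middle carbon of a ketene, with the oxygen on one side and C3 on the other.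

From these structures the forecaster worked toward three guesses. The forecaster thought that C8 would turn as C7-C8 stretched. The forecaster judged that the sense of this turn would suit neither the fluorine nor the large acetal group, but was mistaken about the acetal: the drawn product has the fluorine turned inward and the acetal outward, which suits a large group. It expected a barrier above that of a plain cyclobutenone, because the ring would have to twist on its way to the ketene. The forecaster pictured C7-C8 as clearly stretched at the saddle point, with the carbonyl bending toward linearity and C1-C8 only partly a double bond. A conjugated vinylketene reached downhill should give a transition state neither very early nor very late. The forecaster concluded that it would be central.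

Now to the calculation. What follows is electronic energy at ωB97M-V/def2-TZVP on geometries from B3LYP-D3(BJ)/def2-SVP in the gas phase wherever nothing else is named, with each barrier counted from the reactant at its lowest located minimum. The saddle point of this step has a single imaginary frequency of 675i cm-1, and the path runs in one stage. Across the whole step the calculation arrives at a reaction energy in electronic energy between the separate, relaxed molecules of the two sides at ωB97M-V/def2-TZVP//B3LYP-D3(BJ)/def2-SVP in the gas phase that comes to -4.4 kcal/mol. The climb itself comes to a barrier of 36.1 kcal/mol in electronic energy above the reactant at its lowest located minimum at ωB97M-V/def2-TZVP//B3LYP-D3(BJ)/def2-SVP in the gas phase. The blind forecast of 31.0 kcal/mol for the barrier in electronic energy above the reactant at its lowest located minimum at ωB97M-V/def2-TZVP//B3LYP-D3(BJ)/def2-SVP in the gas phase lies 5.1 kcal/mol under the calculated value.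

Next, the bond that breaks. The optimised path starts with C7-C8 at 1.58 Å at the reactant end of the path and reaches C7-C8 at 2.12 Å at the transition state. The forecast of 2.15 Å for C7-C8 is 0.03 Å longer than the calculated value and counts as a hit.

That leaves the electrons at the top of the climb. The charges are IAO charges and the bond orders are of Wiberg's kind, in the IAO basis, at B3LYP-D3(BJ)/def2-SVP. On the carbonyl carbon the path has a charge of 0.36 e on C7 at the reactant end of the path and then a charge of 0.39 e on C7 at the transition state. At the other end of the breaking bond come a charge of 0.23 e on C8 at the reactant end of the path and then a charge of 0.17 e on C8 at the transition state. For the breaking bond itself the calculation has a bond order of 0.39 for C7-C8, and C7-C8 stands at 59% of its change in bond order. Along the carbon chain stand a bond order of 1.34 for C7-C3, a bond order of 1.30 for C1-C8 and a bond order of 1.42 for C3-C1. The blind forecast that the transition state would be central holds: this is a central transition state.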